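`[CH:6]#[N+:1][CH2-:5].C[Si](C)(C)CC[C:4]#[CH:7]>>C[Si](C)(C)CC[C:4]1=[CH:7][CH2:5][N:1]=[CH:6]1`

`[CH:6]#[N+:1][CH2-:5].COC(=O)CC[C:4]#[CH:7]>>COC(=O)CC[C:4]1=[CH:7][CH2:5][N:1]=[CH:6]1`

As drawn, from left to right, either reaction is a 1,3-dipolar cycloaddition of a nitrile ylide to an alkyne.

A single group separates the two structures: the (trimethylsilyl)methyl member carries a (trimethylsilyl)methyl group where the (methoxycarbonyl)methyl member carries a (methoxycarbonyl)methyl group. In the first group, a methylene carbon bears a silicon atom with three methyl groups; in the second, a methylene carbon bears the carbonyl carbon of a methyl ester. Both reactions start from one nitrile ylide, a chain of three atoms. N1 stands in the middle with the formal positive charge, C6 is triply bonded to it and bears a hydrogen, and C5 is a methylene carbon with the formal negative charge, singly bonded to N1. The partner in each member is a terminal alkyne: C7 bears a hydrogen, and C4 bears a methylene carbon. The changed group hangs on that methylene, further off from the reacting atoms. Two bonds form, C6-C4 and C5-C7, and no bond breaks. C4-C7, drawn triple in the alkyne, stands double in the product, and the carbon-nitrogen triple bond of the ylide is drawn double there. Each product is a five-membered ring of C4, C7, C5, N1 and C6, with the side chain still on C4.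

All barriers here are electronic energies from one level, B3LYP-D3(BJ)/def2-SVP; no lower barrier is named where the two lie within 1.0 kcal/mol; the two barriers have the same kind of zero: the separated molecules; both media use one set of geometries, optimised in the gas phase.

In the gas phase the barrier is 7.4 kcal/mol for the (trimethylsilyl)methyl member and 6.3 kcal/mol for the (methoxycarbonyl)methyl member: the (methoxycarbonyl)methyl member has the lower barrier, by 1.1 kcal/mol.

In a conductor-like polarizable continuum model of acetonitrile one finds a barrier of 9.9 kcal/mol for the (trimethylsilyl)methyl member and of 8.9 kcal/mol for the (methoxycarbonyl)methyl member, a gap of 1.0 kcal/mol: too close to call.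

Going from the gas phase to the conductor-like model of acetonitrile, the barrier of the (trimethylsilyl)methyl member moves by +2.5 kcal/mol, that of the (methoxycarbonyl)methyl member by +2.6 kcal/mol; the gap between the two, counted as the (methoxycarbonyl)methyl member's barrier less the (trimethylsilyl)methyl member's, changes from -1.1 kcal/mol to -1.0 kcal/mol, by 0.1 kcal/mol.

Across 242 counted pairs of 245 reactions in this class, a barrier's move has a median size of 1.8 kcal/mol, a gap's move one of 0.4 kcal/mol, and eight of ten gaps move by no more than 0.8 kcal/mol; of the 167 pairs with a called gap in the gas phase the order is the same in the conductor-like model of acetonitrile for 154, the other way round for none and too close to call for 13; this pair is one of those counted.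

If a further pair of this class is in question, the gap in the gas phase stands for the gap in the conductor-like model of acetonitrile, give or take 0.8 kcal/mol in eight cases of ten; a barrier by itself moves by 1.8 kcal/mol in the median, at least twice as far as a gap (0.4 kcal/mol); what is counted is what the change of medium does to a pair's gap, not the error of the continuum model.

Here the gap moves by 0.1 kcal/mol, which is within the allowance of 0.8 kcal/mol; the order of the two is called in the gas phase and too close to call in the conductor-like model of acetonitrile.

How often such an estimate holds was counted on some computed cases of the class; for further cases it may hold less often.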